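Exam question: what happens along the path of the step `c1[cH:11][cH:6][cH:2][c:4]([O:10][CH2:9][CH:5]=[CH2:3])[c:8]1C1OCCO1>>C1=[C:8](C2OCCO2)[C:4](=[O:10])[C@@H:2]([CH2:3][CH:5]=[CH2:9])[CH:6]=[CH:11]1`, and how high is its barrier?

On the benzene ring of the reactant, C4 carries the ether oxygen O10, C8 next to it carries the dioxolane ring, and C2 on the other side of C4 carries hydrogen. O10 is bonded to the methylene carbon C9 of an allyl group, whose alkene runs from C5 to the terminal carbon C3. The atoms C2, C4, O10, C9, C5 and C3 thus form an open chain. C2-C3 forms between the two ends of that chain, and O10-C9 breaks in its middle. In the drawn product, C4-O10 rises to a double bond, C9-C5 rises to a double bond, and C5-C3 drops to a single bond. C2 becomes a ring carbon bearing hydrogen and the allyl group, and the dioxolane ring stays on C8.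

As drawn, from left to right, this step is a Claisen-type [3,3]-sigmatropic rearrangement of an allyl vinyl or allyl aryl ether, sulfide or amine.

From the structures one would expect one transition state and a path in a single stage. The forecaster thought the acetal on C8 too remote from the forming bond to matter much. It reasoned that the main cost would be giving up the benzene ring. The forecaster expected the two bond changes to stay coupled, so that they would run together. The transition state should then lie roughly central. The forecaster judged the ether unactivated and expected its barrier to reflect that.

Now the path. What follows is electronic energy at B3LYP-D3(BJ)/def2-SVP in the gas phase, with each barrier counted from the minimum at the reactant end of the path, wherever nothing else is named. Likewise, by bond order is meant the Wiberg bond order in the IAO basis. The two bonds to watch on the climb are C2-C3 and O10-C9: 26% of the way along the stretch of the path in which the bonds change, the electronic energy at B3LYP-D3(BJ)/def2-SVP in the gas phase lies 22.6 kcal/mol above the minimum at the reactant end of the path; C2-C3 measures 2.48 Å (bond order 0.12), O10-C9 measures 1.83 Å (0.62).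

Where does the transition state lie? The blind forecast that the transition state would be central holds: early or late is judged here by the bond orders: on average the two forming and breaking bonds have come 55% of their way at the transition state (early under 40%, late over 60%), which makes it central; the place on the way, in per cent of the stretch, is a second measure.

Do C2-C3 and O10-C9 change together or one after the other? The blind forecast that the two bonds would change together along the path does not hold: along the path O10-C9 changes before C2-C3. In numbers, O10-C9 reaches half of its change at 38% of the stretch of the path in which the bonds change, and C2-C3 reaches half of its change at 63% of that stretch.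

And the number of stages? The blind forecast that the path would run in one stage holds: the path runs in one stage.

How high is the summit? The calculation gives a 36.4 kcal/mol barrier at ωB97M-V/def2-TZVP//B3LYP-D3(BJ)/def2-SVP in the gas phase, in electronic energy, above the minimum at the reactant end of the path. Next to it stands a 29.5 kcal/mol barrier at B3LYP-D3(BJ)/def2-SVP in the gas phase, in electronic energy, above the minimum at the reactant end of the path. The blind forecast of 32.0 kcal/mol for the barrier in electronic energy above the minimum at the reactant end of the path at B3LYP-D3(BJ)/def2-SVP in the gas phase turned out 2.5 kcal/mol too high.

On the descent, look again at C2-C3 and O10-C9: 97% of the way along the stretch of the path in which the bonds change, the electronic energy at B3LYP-D3(BJ)/def2-SVP in the gas phase lies 16.4 kcal/mol above the minimum at the reactant end of the path; C2-C3 measures 1.69 Å (bond order 0.84), O10-C9 measures 2.50 Å (0.04). From the point at 97% of that stretch the energy has 6.5 kcal/mol yet to fall to the minimum at the product end of the path. For the whole step the calculation puts a 9.9 kcal/mol reaction energy at B3LYP-D3(BJ)/def2-SVP in the gas phase, in electronic energy, between the minima at the two ends of the path.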